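Student: How close can somebody come to the barrier and the transition state of this reaction from the drawn structures alone?

Let us begin with what the forecaster could see, and what it could see nothing of. It had the two reactants, `C[CH:8]=[CH2:3]` and `[H]/N=[C:5](\N)[N:6](C)C`, and the single product `[H]/N=[C:5](\N)[CH2:3][CH:8](C)[N:6](C)C`. It was told which bonds change, and it knew the method and the medium. No energy, length or bond order of the calculation was shown to it.

The structures themselves say this much. In the reactants N6 carries two methyl groups and is bonded to C5, which also bears an imine nitrogen and an amino group. C8 is the alkene carbon with the methyl group, and C3 is the methylene end. In the product C5 is bonded to C3 and N6 is bonded to C8, so C5-C3 forms, N6-C8 forms and N6-C5 breaks. The drawn double bond C8-C3 drops to a single bond. The reacting atoms form a ring of four atoms at the transition state.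

Now the reasoning. The forecaster reasoned that a four-centre exchange of one sigma and one pi bond for two sigma bonds should be unfavourable in orbital terms. It expected the alkene to offer nothing that would stabilise a build-up of charge. The forecaster judged C5 a poor electrophile because three nitrogen atoms feed into it, and it thought that breaking N6-C5 would cost part of that conjugation. On all this the forecaster expected a very high barrier. For the geometry, the forecaster pictured N6-C5 as substantially stretched at the saddle point. It thought that N6 would not yet be firmly bonded to C8, so that N6-C8 should be long too. The forecaster judged the old bond heavily broken and the new nitrogen bond only partly made, and it concluded that the transition state would be central.

The RGD1 data set gives the saddle point and the energies: electronic energies at B3LYP-D3/TZVP in the gas phase, each side as the set optimised it, each molecule on its own. Ours, on the set's geometries, are the bond orders (Wiberg, IAO basis) and the IAO charges, at B3LYP-D3(BJ)/def2-SVP. The set assigned the saddle point to this reaction with a trained classifier, and it reports no path followed from it at a DFT level.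

We take the geometry of the four-membered ring before any energy. For the bond from nitrogen to the substituted alkene carbon, the optimised saddle point has an N6-C8 distance of 1.84 Å at the transition state. On this distance, the forecast of 2.30 Å for N6-C8 came out 0.46 Å too long. The bond that breaks comes next, and here the structure shows an N6-C5 distance of 1.57 Å. The forecast of 2.10 Å for N6-C5 came out 0.53 Å too long. The remaining side of the ring that forms appears with a C5-C3 distance of 2.12 Å.

Bond orders tell how far each bond has changed in this one picture. In shares of the change between reactant and product: C5-C3 has made 37% of its change in bond order, and N6-C8 has made 55% of its change in bond order. For the breaking bond, N6-C5 has made 30% of its change in bond order. The alkene bond inside the ring has a C8-C3 bond order of 1.25. Averaged, on average the three forming and breaking bonds stand at 41% of their change in bond order. As to where that places the saddle point between the two sides, the blind forecast that the transition state would be central holds: this is a central transition state.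

The energies come last. Between reactants and product the calculation finds a reaction energy that comes to -17.0 kcal/mol. For the way back there is a reverse barrier above the product that comes to 77.5 kcal/mol. In the forward direction, which is what you asked about, the saddle point stands at a barrier of 60.5 kcal/mol above the separate reactants. Concerning that height, the blind forecast of 80.0 kcal/mol for the barrier came out 19.5 kcal/mol too high.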